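`N#[C:1][C@H:4](N)/[C:2](N)=[N:7]/N`

What sits on and next to the reacting atoms? C4 is a stereocentre as drawn: it bears one hydrogen, an amino group, the cyano group through C1, and C2. Its neighbour C2 bears a further amino group and is doubly bonded to N7, and N7 carries a third amino group. The molecule is an open chain of three carbons and five nitrogens, and a single molecule goes in. The step as drawn is `N#[C:1][C@H:4](N)/[C:2](N)=[N:7]/N>>N#[C:1][N:7](N)/[C:2](N)=[CH:4]/N`. What is called its class here: steps of two public data sets, computed anew, whose bonds form, break and change in order between the same elements and in the same pattern as this one's.

How many molecules come out? One, an isomer of the reactant: `N#C[C@H](N)/C(N)=N/N` and `N#CN(N)/C(N)=C/N` hold the same atoms, and neither structure as drawn holds a ring.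

Which bonds change? N7-C1 forms and C4-C1 breaks, so the cyano group passes from carbon C4 to nitrogen N7. C4-C2 rises to a double bond, and C2-N7 drops to a single bond.

Which bonds stand unchanged as drawn? The triple bond of the cyano group is there on both sides, and C2 lies between C4 and N7 on both sides. Each of the three amino groups stays on its atom, and the hydrogen stays on C4.

Which atoms take part at the saddle point? C1, C4, C2 and N7: the reacting atoms form a ring of four atoms there.

What is new in the product? N7 now bears the cyano group, its amino group and C2. C4 is a stereocentre no longer: it bears its hydrogen and its amino group on the new carbon-carbon double bond to C2.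

Gas phase, electronic energies, barriers from the minimum at the reactant end of the path; the geometries come from B3LYP-D3(BJ)/def2-SVP. 59.9 kcal/mol at M06-2X/def2-TZVP, 59.7 kcal/mol at ωB97M-V/def2-TZVP: this step's barrier moves by -0.2 kcal/mol between the two. Among the 282 steps of its class computed alike the median move is -0.1 kcal/mol; between -0.8 kcal/mol and +1.0 kcal/mol lie eight of ten: this step lies inside that span. Between M06-2X/def2-TZVP and ωB97M-V/def2-TZVP the class's median move is small, -0.1 kcal/mol: on a next step of this class computed alike it is the allowance that counts: 1.1 kcal/mol around the barrier at M06-2X/def2-TZVP with the median added, as in eight of ten or more of these steps. On this step itself 59.9 kcal/mol with the median added gives 59.8 kcal/mol, 0.1 kcal/mol from the 59.7 kcal/mol at ωB97M-V/def2-TZVP: within that allowance; taken as it is, the barrier at M06-2X/def2-TZVP misses that at ωB97M-V/def2-TZVP by 0.2 kcal/mol; this step is one of the 282 steps counted.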